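`NN(O)/[CH:2]=[C:8](/[CH:5]=O)[NH2:9]`

The bonds of this step change within a ring of three atoms at the saddle point, made up of C2, C8 and C5. In the reactant `NN(O)/[CH:2]=[C:8](/[CH:5]=O)[NH2:9]`, C8 carries the formyl carbon C5 and the amino nitrogen N9, and it is joined to C2 by a double bond; C2 in turn bears the nitrogen that holds an amino and a hydroxyl group. In the product `NN(O)[CH:2]([CH:5]=O)[C-:8]=[NH2+:9]`, the formyl group stands on C2. The step is thus a shift of the formyl group from one carbon to its neighbour: C2-C5 forms and C8-C5 breaks. As drawn, C8-C2 drops to a single bond and C8-N9 rises to a double bond, which leaves a formal negative charge on C8 and a formal positive charge on N9, where the reactant is drawn with no formal charges at all.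

What the drawn structures leave open is the energy. How high does the saddle point of such a shift lie above the reactant, and where does the charge-separated product stand? A further question belongs to any quoted barrier: how much does the number move when the level is changed while the structures are kept? The saddle point and the minima on both sides were optimised at B3LYP-D3(BJ)/def2-SVP in the gas phase, and every other level enters as a single point on those structures. On conventions, barriers are counted from the minimum at the reactant end of the path; unless something else is named they are given in electronic energy, in the gas phase, at B3LYP-D3(BJ)/def2-SVP.

At the level of the geometries the shift of the formyl group has a 55.1 kcal/mol barrier in electronic energy above the minimum at the reactant end of the path at B3LYP-D3(BJ)/def2-SVP in the gas phase. For the product the same treatment yields a reaction energy in electronic energy between the minima at the two ends of the path at B3LYP-D3(BJ)/def2-SVP in the gas phase that comes to 40.6 kcal/mol.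

The closest relative by name comes next, and going from B3LYP-D3(BJ)/def2-SVP to B3LYP/def2-SVP//B3LYP-D3(BJ)/def2-SVP, in electronic energy in the gas phase, moves the barrier, counted from the minimum at the reactant end of the path, by 0.2 kcal/mol, which counts as about the same. The value itself is a 54.9 kcal/mol barrier in electronic energy above the minimum at the reactant end of the path at B3LYP/def2-SVP//B3LYP-D3(BJ)/def2-SVP in the gas phase. Alongside it stands a reaction energy in electronic energy between the minima at the two ends of the path at B3LYP/def2-SVP//B3LYP-D3(BJ)/def2-SVP in the gas phase that comes to 41.0 kcal/mol.

Two levels that share a second basis set remain. With the first of them the calculation finds a 53.4 kcal/mol barrier in electronic energy above the minimum at the reactant end of the path at M06-2X/def2-TZVP//B3LYP-D3(BJ)/def2-SVP in the gas phase. Against the starting value, going from B3LYP-D3(BJ)/def2-SVP to M06-2X/def2-TZVP//B3LYP-D3(BJ)/def2-SVP, in electronic energy in the gas phase, lowers the barrier, counted from the minimum at the reactant end of the path, by 1.7 kcal/mol. The product side is described by a reaction energy in electronic energy between the minima at the two ends of the path at M06-2X/def2-TZVP//B3LYP-D3(BJ)/def2-SVP in the gas phase that comes to 37.5 kcal/mol.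

The last level in the series assigns to the same saddle point a 52.9 kcal/mol barrier in electronic energy above the minimum at the reactant end of the path at ωB97M-V/def2-TZVP//B3LYP-D3(BJ)/def2-SVP in the gas phase. Here going from B3LYP-D3(BJ)/def2-SVP to ωB97M-V/def2-TZVP//B3LYP-D3(BJ)/def2-SVP, in electronic energy in the gas phase, lowers the barrier, counted from the minimum at the reactant end of the path, by 2.2 kcal/mol. The accompanying quantity for the product is a reaction energy in electronic energy between the minima at the two ends of the path at ωB97M-V/def2-TZVP//B3LYP-D3(BJ)/def2-SVP in the gas phase that comes to 35.0 kcal/mol.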